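Start with what the drawing gives you: `FC(F)c1cc[n:4][c:1]([N:9]=[N+:6]=[N-:8])c1>>FC(F)c1cc[n:4]2[n:8][n:6][n:9][c:1]2c1`. The azide group sits on C1 through N9, and the ring nitrogen N4 is the direct neighbour of C1. N8 is the free end of the azide group. The difluoromethyl group stands on the ring carbon opposite N4, and that carbon takes no part in the bonds that change.

As drawn, from left to right, this step is an azide-tetrazole ring closure.

What has to happen? N4-N8 forms. The product carries a five-membered ring fused to the six-membered one. Which questions does that leave open? How long is the new bond at the transition state, how far has it come, and what happens to the charges on the two atoms that meet?

Take the length. The optimised structure has N4-N8 measuring 1.98 Å at the transition state, and then comes N4-N8 measuring 1.35 Å at the product end of the path.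

How far has that bond come? You need one definition here: by bond order is meant the Wiberg bond order in the IAO basis, by charge the IAO charge, at B3LYP-D3(BJ)/def2-SVP. The calculation assigns a bond order of 0.45 for N4-N8 at the transition state. N4-N8 stands at 37% of its change in bond order. And two of the other bonds in the forming ring, C1-N9 and N6-N8? Beside the new bond stand a bond order of 1.19 for C1-N9 and a bond order of 2.10 for N6-N8.

Now the charges. You start with N4 with a charge of -0.31 e at the reactant end of the path and arrive at N4 with a charge of -0.18 e at the transition state. At the other end of the new bond, you find N8 with a charge of -0.12 e at the reactant end of the path and then N8 with a charge of -0.06 e at the transition state.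

Where on the path are you? The saddle point is early, and the path has a single stage.

Energies come next: the level is ωB97X-D/def2-TZVP//B3LYP-D3(BJ)/def2-SVP in the gas phase and the energies are given in electronic energy, unless something else is named; a barrier is counted from the reactant at its lowest located minimum. How high is the climb? The step costs a 21.8 kcal/mol barrier in electronic energy above the reactant at its lowest located minimum at ωB97X-D/def2-TZVP//B3LYP-D3(BJ)/def2-SVP in the gas phase. And where does it end? It finishes with a reaction energy of -2.6 kcal/mol in electronic energy between the separate, relaxed molecules of the two sides at ωB97X-D/def2-TZVP//B3LYP-D3(BJ)/def2-SVP in the gas phase.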